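A: Read the groups off the drawing: `C[Si](C)(C)CC[CH2:6][N+:9]#[C-:1]>>C[Si](C)(C)CC[CH2:6][C:1]#[N:9]`. On the left side, C6 is a methylene carbon with two hydrogens, N9 is bonded to it, and C1 is the terminal atom of the isocyano group.

B: What stands next to C6 on its other side?

A: A second methylene carbon, then a third, and then silicon with its three methyl groups. Two methylene carbons lie between C6 and silicon.

B: Does anything at silicon change between the two sides?

A: The drawing shows no change there. Silicon keeps its three methyl groups and its chain on both sides, and the chain is the same up to C6.

B: And the formal charges as drawn?

A: On the left, N9 bears a formal plus charge and C1 a formal minus charge. On the right, both atoms are neutral: the cyano group has C1 bonded to C6, and N9 is the terminal atom.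

B: How many bonds change?

A: Two. C6-C1 forms and C6-N9 breaks.

B: What about the triple bond inside the group?

A: It is drawn triple on both sides, and the drawing gives it no change.

B: Then C6 leaves one atom of the group for the other?

A: Yes. In the reactant, N9 has two neighbours and C1 has one. In the product, C1 has two neighbours and N9 has one. C6 has four neighbours on both sides, and its two hydrogens stay on it.

B: Does any partner enter from outside?

A: None. Each side is a single species with the same atoms, and the two are isomers.

B: How high is the barrier for that exchange?

A: Energies are electronic, at B3LYP-D3(BJ)/def2-SVP; the barrier is counted from the minimum at the reactant end of the path; each number in a solvent rests on single points at the gas-phase geometries and is set against the gas phase; 0.5 kcal/mol or less counts as about the same.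

B: The calculation gives the step a barrier of 43.1 kcal/mol in the gas phase.

A: In the conductor-like model acetonitrile raises the barrier by 0.3 kcal/mol and toluene raises it by 0.2 kcal/mol: both count as about the same as in the gas phase.

B: In SMD acetonitrile lowers the barrier by 0.3 kcal/mol and toluene lowers it by 0.2 kcal/mol: both count as about the same as in the gas phase.

A: Between the conductor-like model and SMD the barrier differs most for acetonitrile: by 0.6 kcal/mol, SMD's being the lower.

B: By charge is meant the IAO charge.

A: As drawn, C1 is the carbon of the isocyano group, N9 is its nitrogen and C6 is the methylene carbon bonded to N9; C6-C1 forms and C6-N9 breaks.

B: The labelled atoms bear about as much charge, whatever its sign, at the transition state as at the reactant end of the path: within 0.10 e.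

A: Of every 100 of the 8,461 steps computed alike whose labelled atoms bear about as much charge, signs aside, at the transition state, within 0.10 e, acetonitrile in the conductor-like model lowers the barrier in 54, leaves it about the same in 33 and raises it in 13: this step is one of the 33 with about the same barrier; in SMD acetonitrile leaves this step's barrier about the same.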